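Take this step, class, and read it with me: `O(c1ccc(C(=O)[N:7]([CH2:4])OCc2ccccc2)cc1)C.O=C(OC)[CH:9]=[CH2:2]>>c1(ccccc1)CO[N:7](C(=O)c1ccc(cc1)OC)[CH2:4][CH2:2][CH:9]C(OC)=O`. The first thing the forecaster thought was that a carbon-centred radical should add to an electron-poor alkene.

Where should the attack land? The forecaster reasoned that the radical at C4 would attack the unsubstituted terminal carbon C2 of the methyl acrylate. That should leave a new radical at C9, stabilised by the ester group. A new sigma bond would replace a pi bond, so the forecaster expected a strongly exothermic step. The transition state should therefore be early.

What about the barrier? You would look at the radical itself. The forecaster judged C4 to be primary and open, which should favour fast addition. The forecaster reasoned that the neighbouring nitrogen would donate lone-pair density, and that this polar match with the acrylate should lower the barrier. It also thought that the amide carbonyl and the oxygen on nitrogen would weaken that donation. Only a moderately nucleophilic radical was expected, one that should react readily all the same. The forecaster pictured the two aromatic rings holding the partners together through dispersion contacts with the ester group. It reasoned that part of this hold would be lost at the transition state, and that this loss would raise the apparent barrier. And the forming bond? The forecaster argued that strong exothermicity and polar assistance should keep C4-C2 fairly long at the transition state.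

Now put the forecast aside and read what is drawn. In the reactants C2-C9 is a double bond. In the product C4-C2 is a new bond and C2-C9 turns into a single bond. You can see C4 bound to N7 on both sides, and C9 bearing the ester group on both sides.

As drawn, the step is an addition of a carbon radical to an alkene that carries an acceptor group.

Before any energy, you need the setting: values are gas-phase electronic energy, measured from the partners' complex. The source of both energies and geometries is OrbMol v2 (a neural network potential).

What energy separates the two sides? You get a reaction energy of -19.8 kcal/mol, from start to end of the path. And how high is the climb? You find a barrier of 6.5 kcal/mol. The blind guess of 8.0 kcal/mol for the barrier lies 1.5 kcal/mol over the calculated value. The start is one located arrangement of the partners, in one conformer, which need not be the lowest.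

Now the bonds, one by one. For the alkene bond, you read a C2-C9 distance of 1.33 Å at the reactant end of the path, a C2-C9 distance of 1.36 Å at the saddle and a C2-C9 distance of 1.48 Å at the path's product end. What about the nitrogen side? There you have N7-C4 of length 1.36 Å in the path's first minimum, an N7-C4 distance of 1.37 Å in the transition structure and an N7-C4 distance of 1.45 Å at the path's product end. And the new bond? Set a C4-C2 distance of 1.54 Å at the product end beside C4-C2 of length 2.25 Å at the saddle. The guess of 2.30 Å for C4-C2 is 0.05 Å longer than the calculated value. The potential approximates ωB97M-V in def2-TZVPD.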